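In the reaction `[N-:7]=[N+:2]=[O:8].Clc1ccc([C:5]#[CH:9])cc1>>Clc1ccc(-[c:5]2[o:8][n:2][n:7][cH:9]2)cc1`, C5 of the triple bond carries a para-chlorophenyl group, whereas C9 carries a hydrogen. On the other component, O8 and N7 are the two ends of a three-atom chain with N2 at its centre. As drawn, from left to right, this step is a 1,3-dipolar cycloaddition of nitrous oxide to an alkyne. Partner A is `[N-:7]=[N+:2]=[O:8]`, which bears N2, N7 and O8, and partner B is `[CH:9]#[C:5]c1ccc(Cl)cc1`, which bears C5 and C9. Two bonds form, O8-C5 and N7-C9, and they join the ends of the chain to the two alkyne carbons. The drawn product has a five-membered ring, with the para-chlorophenyl group on the carbon next to oxygen and the hydrogen on the carbon next to nitrogen.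

What might be anticipated from these structures alone? The forecaster reasoned that partner A would have to bend appreciably to bring its ends to the alkyne carbons. Partner B should also have to bend its substituents out of line, and both distortions were expected to be costly. The forecaster argued that N7 was the nucleophilic end of the chain, probably mistakenly, since in nitrous oxide that end is usually taken to be the oxygen. It reasoned that C9 carried the larger coefficient in the donor orbital of the alkyne. On that view of N7, O8 was expected to be the weaker nucleophile, and its contact with C5 should trail. The forecaster concluded that N7-C9 would be shorter and further along than O8-C5.

Now the saddle point itself. There the reacting atoms form a ring of five atoms. The optimised structure has 2.22 Å for O8-C5 and 1.99 Å for N7-C9 at the transition state. The forecast of 2.35 Å for O8-C5 is 0.13 Å longer than the calculated value and counts as a hit. For the nitrogen-carbon contact, the forecast of 2.15 Å for N7-C9 is 0.16 Å longer than the calculated value. At the other end of the path stand O8-C5 measuring 1.33 Å at the product end of the path and N7-C9 measuring 1.37 Å.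

How far has each bond come? Here charges are IAO charges and bond orders are Wiberg bond orders in the IAO basis, at B3LYP-D3(BJ)/def2-SVP. The bond order of O8-C5 at the transition state, 0.25, is smaller than that of N7-C9, 0.40. Within the partners the calculation finds an O8-N2 bond order of 1.44 at the transition state, an N2-N7 bond order of 2.11 and a C5-C9 bond order of 2.42. O8-C5 has made 21% of its change in bond order, and N7-C9 has made 32% of its change in bond order. The two forming bonds have made 26% of their change in bond order on average, and this is an early transition state. The path runs in one stage, and along the path N7-C9 changes before O8-C5. Regarding progress at the saddle point, the blind forecast that N7-C9 would be further along than O8-C5 at the transition state has the numbers leaning in its favour: they put N7-C9 ahead, though not by enough on every measure for a firm call.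

How high does the path climb? The setting, unless another is named: electronic energy with zero-point energy, ωB97M-V/def2-TZVP//B3LYP-D3(BJ)/def2-SVP, the gas phase, with a barrier measured from the complex of the two partners. The calculation arrives at a barrier of 31.6 kcal/mol above the complex of the two partners, in electronic energy with zero-point energy at ωB97M-V/def2-TZVP//B3LYP-D3(BJ)/def2-SVP in the gas phase. The blind forecast of 29.0 kcal/mol for the barrier in electronic energy with zero-point energy above the complex of the two partners at ωB97M-V/def2-TZVP//B3LYP-D3(BJ)/def2-SVP in the gas phase lies 2.6 kcal/mol under the calculated value.

What does it cost to bend each partner into shape? The electronic distortion energy of partner B at B3LYP-D3(BJ)/def2-SVP in the gas phase, 9.5 kcal/mol, is smaller than that of partner A, 29.3 kcal/mol. Set against this cost is an electronic interaction energy of -15.5 kcal/mol between the two distorted partners at the transition state at B3LYP-D3(BJ)/def2-SVP in the gas phase. Which partner gives electrons? Partner B has given up 0.10 e of charge at the transition state, and partner A has taken up 0.10 e of charge at the transition state. Among the frontier orbitals, the gap from the HOMO of partner A to the LUMO of partner B at B3LYP-D3(BJ)/def2-SVP, 8.0 eV, is larger than the gap from the HOMO of partner B to the LUMO of partner A at B3LYP-D3(BJ)/def2-SVP, 6.0 eV. The step ends with a -40.4 kcal/mol reaction energy between the minima at the two ends of the path, in electronic energy with zero-point energy at ωB97M-V/def2-TZVP//B3LYP-D3(BJ)/def2-SVP in the gas phase.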